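Let us put on the board what the forecaster could see: the two reactants `N[C:8](N)=[NH:3]` and `C=N[CH2:6][CH3:7]`, the two products `C=N[CH:6]=[CH2:7]` and `N[CH:8](N)[NH2:3]`, the bonds that change, and the method. What it could not see is any number of the calculation.

We read the drawing ourselves before we listen. H6 sits on C6 and H7 sits on C7, two neighbouring carbons of one reactant. In the products the former H6 is on C8 and the former H7 is on N3, the two atoms of the carbon-nitrogen double bond of the other reactant. C8-H6 forms and N3-H7 forms; H6-C6 breaks and H7-C7 breaks. C6-C7 rises to a double bond, and C8-N3 drops to a single bond. The reacting atoms C6, H6, C8, N3, H7 and C7 make a ring of six at the saddle point.

Now the forecast. The forecaster reasoned that saturating C8 would destroy the delocalisation over the three nitrogens. It reasoned that the conjugation gained in the new carbon-carbon double bond would repay only a small part of that. The forecaster thought that the bonds to hydrogen made would give no gain over those broken, so the products should lie above the reactants. The forecaster held that a double hydrogen transfer through such a ring would be costly in itself, because both hydrogens would have to be in transit at once and the carbon-hydrogen bonds would be unactivated, though that last premise is mistaken: H6-C6 is α to the imine nitrogen, and only H7-C7 is unactivated. With an unfavourable reaction energy added, it expected a late transition state. Both hydrogens should then sit closer to their new partners than to their old carbons. From this picture the forecaster guessed a stretched H6-C6, a fairly short N3-H7, and a height for the barrier.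

We turn to the geometry. The calculation gives C8-H6 at 1.45 Å and N3-H7 at 1.15 Å and H6-C6 at 1.28 Å and H7-C7 at 1.61 Å at the transition state. The guess that both hydrogens would sit closer to their new partners does not hold for H6, which is still nearer to C6 than to C8. For the two breaking bonds, H6-C6 at the transition state, 1.28 Å, is shorter than H7-C7, 1.61 Å.

Before we ask how far each bond has come we fix our terms: by bond order is meant the Wiberg bond order in the IAO basis, by charge the IAO charge, at B3LYP-D3(BJ)/def2-SVP on the data set's geometries. On the hydrogen bound for nitrogen the calculation says that N3-H7 has made 70% of its change in bond order at the transition state, and H7-C7 has made 71% of its change in bond order. On the hydrogen bound for carbon, C8-H6 has made 39% of its change in bond order, and H6-C6 has made 40% of its change in bond order. Comparing the two new bonds, N3-H7 is further along than C8-H6 at the transition state. Comparing the two old ones, at the transition state, H7-C7 is further along than H6-C6. The calculation also finds that on average the four forming and breaking bonds stand at 55% of their change in bond order at the transition state. In the skeleton of the ring it gives a bond order of 1.28 for C6-C7 and a bond order of 1.25 for C8-N3. The charges it gives include a charge of -0.46 e on C7 and a charge of 0.21 e on H7.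

Now we need energies, and a convention for them: barriers are counted from the separate reactants, each as the data set optimised it on its own; unless something else is named they are given in electronic energy, in the gas phase, at B3LYP-D3/TZVP. The energies are the RGD1 data set's own, at B3LYP-D3/TZVP; the set assigned the saddle point to this reaction with a trained classifier and reports no path followed from it at a DFT level; bond orders and charges are ours, at B3LYP-D3(BJ)/def2-SVP on the data set's geometries. For the forward direction the calculation gives a barrier of 61.0 kcal/mol in electronic energy at B3LYP-D3/TZVP in the gas phase (above the separate reactants, each as the data set optimised it on its own). Between the two sides it gives a reaction energy of 20.2 kcal/mol in electronic energy at B3LYP-D3/TZVP in the gas phase (between the molecules of the two sides, each as the data set optimised it on its own). For the way back it gives a reverse barrier of 40.8 kcal/mol in electronic energy at B3LYP-D3/TZVP in the gas phase (above the separate products, each as the data set optimised it on its own).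

That leaves the verdicts, item by item. On the height: the blind forecast of 58.0 kcal/mol for the barrier in electronic energy at B3LYP-D3/TZVP in the gas phase (above the separate reactants, each as the data set optimised it on its own) came out 3.0 kcal/mol too low. On the breaking carbon-hydrogen bond: the blind forecast of 1.38 Å for H6-C6 at the transition state came out 0.10 Å too long, which counts as a hit. On the new nitrogen-hydrogen bond: the forecast of 1.30 Å for N3-H7 came out 0.15 Å too long, which counts as a hit. On the place of the saddle point between the two sides: the blind forecast that the transition state would be late does not hold: this is a central transition state.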